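`COc1ccccc1[CH2:5][c:1]1[n:9][o:7][c:3](=O)[o:6]1`

Note to self: read the drawing before anything else. The reactant holds a five-membered ring and a methoxyphenyl ring, linked through one methylene group. C5 is that methylene carbon, and its other neighbour is C1. The methoxy group sits on the ring carbon next to the one bearing C5. C1 has N9 and O6 as its neighbours in the heterocycle. N9 is bonded to O7, O7 to C3, and C3 back to O6. C3 also carries a carbonyl oxygen outside the ring.

The step as drawn: `COc1ccccc1[CH2:5][c:1]1[n:9][o:7][c:3](=O)[o:6]1>>COc1ccccc1[CH2:5][N:9]=[C:1]=[O:6].O=[C:3]=[O:7]`.

As drawn, from left to right, this step is a loss of carbon dioxide from a dioxazolone to an isocyanate (the Lossen type).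

Reading the two sides against each other, C5-N9 forms, while C5-C1, N9-O7 and C3-O6 break. C1-O6 rises to a double bond, and O7-C3 rises to a double bond. So C5 moves from C1 to N9, and C3 leaves with O7 and its carbonyl oxygen as carbon dioxide.

The forecaster reasoned that the barrier would be set mainly by stretching N9-O7 and opening the ring. It expected C3-O6 and N9-O7 to change first and C5-C1 to break late. The forecaster judged the transition state to be central because it should look like the ring-opened stage with carbon dioxide partly extruded. The forecaster pictured the ring opening and the shift of C5 as separated along the path over a single saddle, and it concluded that the path would run in two stages.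

Now the calculation. Barriers are counted from the minimum at the reactant end of the path; unless something else is named they are given in electronic energy, in the gas phase, at B3LYP-D3(BJ)/def2-SVP. Charges are IAO charges and bond orders are Wiberg bond orders in the IAO basis.

Where does the transition state lie? The transition state comes at 37% of the stretch of the path in which the bonds change. For the four bonds around C5, N9, O7 and C3, at 37% of the stretch of the path in which the bonds change the electronic energy at B3LYP-D3(BJ)/def2-SVP in the gas phase is 38.0 kcal/mol above the minimum at the reactant end of the path, with C5-N9 at 2.22 Å (bond order 0.14), C5-C1 at 1.59 Å (0.78), N9-O7 at 1.95 Å (0.34), C3-O6 at 2.12 Å (0.20).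

How high is the climb? The calculation has a barrier in electronic energy above the minimum at the reactant end of the path at ωB97M-V/def2-TZVP//B3LYP-D3(BJ)/def2-SVP in the gas phase that comes to 42.8 kcal/mol. Next to it stands a barrier in electronic energy above the minimum at the reactant end of the path at B3LYP-D3(BJ)/def2-SVP in the gas phase that comes to 38.0 kcal/mol. The blind forecast of 33.0 kcal/mol for the barrier in electronic energy above the minimum at the reactant end of the path at B3LYP-D3(BJ)/def2-SVP in the gas phase came out 5.0 kcal/mol too low.

On the position of the saddle, the blind forecast that the transition state would be central holds: the four forming and breaking bonds have made 45% of their change in bond order at the transition state, on average: by that measure (under 40% early, over 60% late) it is central; where it lies on the way, in per cent of the stretch, is another measure.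

Do the four bonds change together or one after the other? The blind forecast that C3-O6 would change before C5-C1 along the path holds: along the path C3-O6 changes before C5-C1. For the two bonds of the heterocycle, C3-O6 is half changed at 19% of the stretch of the path in which the bonds change, and N9-O7 is half changed at 29% of that stretch. At C5, C5-C1 is half changed at 55% of that stretch, and C5-N9 is half changed at 67% of that stretch. As to the shape of the whole path, the blind forecast that the path would run in two stages does not hold: the path runs in one stage.

Turning to C5 and N9, at 100% of the stretch of the path in which the bonds change the electronic energy at B3LYP-D3(BJ)/def2-SVP in the gas phase is 15.7 kcal/mol below the minimum at the reactant end of the path, with C5-N9 at 1.55 Å (bond order 0.85), C5-C1 at 2.08 Å (0.08), N9-O7 at 2.87 Å (0.00), C3-O6 at 2.53 Å (0.01).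

At 100% of that stretch the path is not yet at its end: the energy there lies 30.9 kcal/mol above the minimum at the product end of the path. The step comes with a reaction energy in electronic energy between the minima at the two ends of the path at B3LYP-D3(BJ)/def2-SVP in the gas phase that comes to -46.6 kcal/mol.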